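Bonds that have to change in `COC(=O)O[C:8]1=[CH:5][CH2:9][O:1][C:2](=O)[CH2:3]1>>COC(=O)O[C:8]([CH:5]=[CH2:9])=[CH2:3].O=[C:2]=[O:1]`: C3-C2 and C9-O1 break. C3-C8 rises to a double bond, C5-C9 rises to a double bond, O1-C2 rises to a double bond, and C8-C5 drops to a single bond. Nothing forms between atoms that start out unbonded: every bond that gains order already stands in the ring of the reactant.

As drawn, from left to right, this step is a retro-hetero-Diels-Alder loss of carbon dioxide from a 3,6-dihydro-2-pyranone to a diene.

Now the reactant in plain form, `COC(=O)OC1=CCOC(=O)C1`, walked round atom by atom so I don't mix up the labels again. C8 is double-bonded to C5. C5 carries one hydrogen and is joined to the methylene carbon C9. C9 is bonded to the ring oxygen O1, O1 to the carbonyl carbon C2, C2 to the methylene carbon C3, and C3 back to C8. That makes a six-membered ring, with the ester unit built into it.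

What the reacting atoms carry: C8 has no hydrogen and bears the one real substituent on the ring, an oxygen that leads on to a methyl carbonate group. None of the bonds in that group is on the list of changes, and it stands on C8 on both sides of the arrow. C2 bears the carbonyl oxygen, which stays on C2 and ends up as the second oxygen of the small product. C3 and C9 carry two hydrogens each, C5 carries one, and no hydrogen moves.

Where the two breaking bonds lie: they are the bonds on either side of O1-C2, one carbon-carbon and one carbon-oxygen. The carbons they free, C3 and C9, are the ring neighbours of C8 and C5, the two ends of the ring double bond.

Products, then. The diene `[CH2:9]=[CH:5][C:8](=[CH2:3])OC(=O)OC` is the open chain C3, C8, C5, C9, with methylene ends at C3 and C9 and the methyl carbonate group on the inner carbon C8. The other product, `O=[C:2]=[O:1]`, holds C2 and O1 and its second oxygen.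

At B3LYP-D3(BJ)/def2-SVP in the gas phase: electronic energies, counted from the minimum at the reactant end of the path; a bond's progress is the share made of its change in Wiberg bond order between the path's two ends. The barrier comes to 38.1 kcal/mol, the reaction energy to -0.8 kcal/mol. The saddle point in numbers: C3-C2 1.75 Å (bond order 0.64) and C9-O1 2.20 Å (bond order 0.27). On the mean the two breaking bonds have come 52% of their way at the saddle point; the 409 steps of its class computed alike show a median of 53%, eight of ten between 50% and 56%: this step lies inside that span. Of these steps the half with a reaction energy of -0.4 kcal/mol or under has its saddle points at a median of 53%, the other half at 54%: within a point of each other: in this class the two halves do not part; this step is of the half with the lower reaction energies. Three classes, computed alike and ordered by their median reaction energies, each with that median and, behind it, the median of how far the bonds have come at its saddle points: a 1,3-dipolar cycloaddition of an azomethine imine to an alkene, 120 steps: -37.5 kcal/mol, 31%; a four-electron ring opening of a 2H-oxete, 209 steps: -27.6 kcal/mol, 48%; this step's class, 409 steps: -0.4 kcal/mol, 53%. Of every 100 steps of this step's class 0 have the bond in C3-C2's place further along at the saddle point, 100 the one in C9-O1's place, and in 0 the two are level or no call can be made; in this step C9-O1 is the further along. In this step's class the bonds have come within 3 points of the class's median in eight of ten or more of the steps: so much to allow for on a next step of the class.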